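Read from `C[C:9]#[CH:8].FC(F)(F)c1ccc([S:2][OH:1])cc1>>C[C:9](=[CH2:8])[S@:2](c1ccc(C(F)(F)F)cc1)=[O:1]`, C9 carries a methyl group and C8 carries one hydrogen, with a triple bond between the two carbons. This molecule, `C#CC`, is a three-carbon terminal alkyne. In the other molecule, `[OH:1][S:2]c1ccc(C(F)(F)F)cc1`, S2 stands between a benzene ring and O1, and O1 carries H1. The ring holds a trifluoromethyl group para to S2.

The step drawn here, read from left to right, is a syn addition of a sulfenic acid to an alkyne over five centres, giving the vinyl sulfoxide.

Which bonds are new on the product side, and which are gone? C8-H1 forms and C9-S2 forms. O1-H1 breaks, and H1 passes from O1 to C8.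

What do the two carbons carry on the product side? The drawing has a double bond between C8 and C9, where the alkyne has a triple bond. C8 is now a methylene end, bearing its original hydrogen and the former H1. C9 holds the methyl group and S2, so the sulfur stands on the inner carbon of the chain, next to the methylene end.

And what has become of the sulfur and the oxygen? In `[CH2:8]=[C:9](C)[S@@:2](=[O:1])c1ccc(C(F)(F)F)cc1`, S2 carries a ring carbon, C9 and O1. O1 has no hydrogen left and is drawn with a double bond to sulfur, where the acid has a single bond. The drawing fixes one configuration at S2.

Reaction energies are differences between the separate, relaxed molecules of the two sides; only the level of the energy changes: the geometries are those of B3LYP-D3(BJ)/def2-SVP; all energies are electronic energies in the gas phase. The reaction energy of this step is -23.8 kcal/mol at B3LYP-D3(BJ)/def2-SVP, -28.5 kcal/mol at ωB97M-V/def2-TZVP, a shift of -4.7 kcal/mol. For this class (289 counted steps), shifts run from -5.1 kcal/mol to -2.8 kcal/mol in eight cases of ten, with a median of -4.4 kcal/mol; among those counted, this step lies inside that span. With a further step of this class in hand, the class's rule gives its reaction energy at ωB97M-V/def2-TZVP as the one at B3LYP-D3(BJ)/def2-SVP less 4.4 kcal/mol, allowing 1.6 kcal/mol, as far as that span reaches from the median; such a margin covers the move from one level to the other and says nothing of the error left at the second. Worked on this step, -23.8 kcal/mol less 4.4 kcal/mol makes -28.2 kcal/mol, against -28.5 kcal/mol at ωB97M-V/def2-TZVP; the difference, 0.3 kcal/mol, is inside the margin.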